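The question is how high the barrier of the step `C[C:8]1(C)[C:6](Oc2ccccc2)=[CH:3][CH2:9][S:4]1(=O)=O>>C[C:8](C)=[C:6](Oc1ccccc1)[CH:3]=[CH2:9].O=[S:4]=O` is, and which quantity that word stands for.

The bonds that have to break are C8-S4 and C9-S4, and no new bond between separate atoms is drawn. C8-C6 rises to a double bond, C3-C9 rises to a double bond, and C6-C3 drops to a single bond. C8 carries two methyl groups and C6 carries the phenoxy group. The product side holds the diene `C=CC(Oc1ccccc1)=C(C)C` and the small molecule `O=S=O`. The step drawn here, read from left to right, is a cheletropic loss of sulfur dioxide from a 3-sulfolene to a diene.

How high is the saddle point between these two ends? How does its height read in each kind of energy, and at each level of theory? What does a continuum solvent do to it?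

The level is ωB97M-V/def2-TZVP//B3LYP-D3(BJ)/def2-SVP in the gas phase, the energies are given in electronic energy and a barrier is counted from the reactant at its lowest located minimum, unless something else is named. On this footing the step has a 34.9 kcal/mol barrier above the reactant at its lowest located minimum, in electronic energy at ωB97M-V/def2-TZVP//B3LYP-D3(BJ)/def2-SVP in the gas phase.

Now the kinds of energy, beginning with the vibrational zero point. Counting it, the saddle point presents a 33.2 kcal/mol barrier above the reactant at its lowest located minimum, in electronic energy with zero-point energy at ωB97M-V/def2-TZVP//B3LYP-D3(BJ)/def2-SVP in the gas phase. The next quantity is the enthalpy, and here the step has a 33.3 kcal/mol barrier above the reactant at its lowest located minimum, in enthalpy at ωB97M-V/def2-TZVP//B3LYP-D3(BJ)/def2-SVP in the gas phase. Harmonic free energy gives a 34.0 kcal/mol barrier above the reactant at its lowest located minimum, in free energy (harmonic, 1 atm) at ωB97M-V/def2-TZVP//B3LYP-D3(BJ)/def2-SVP in the gas phase. Treating the low modes after Grimme gives a 33.2 kcal/mol barrier above the reactant at its lowest located minimum, in free energy (low modes after Grimme, 1 atm) at ωB97M-V/def2-TZVP//B3LYP-D3(BJ)/def2-SVP in the gas phase.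

The standard state of a free energy for dissolved species is the reference concentration at which each species is taken to stand, in place of a reference pressure. On that reference the harmonic treatment gives a 34.0 kcal/mol barrier above the reactant at its lowest located minimum, in free energy (harmonic, 1 M) at ωB97M-V/def2-TZVP//B3LYP-D3(BJ)/def2-SVP in the gas phase. The Grimme treatment gives a 33.2 kcal/mol barrier above the reactant at its lowest located minimum, in free energy (low modes after Grimme, 1 M) at ωB97M-V/def2-TZVP//B3LYP-D3(BJ)/def2-SVP in the gas phase.

The geometries now stay fixed and the level changes: the barrier in electronic energy above the reactant at its lowest located minimum in the gas phase, always with the saddle point and the minima on both sides as optimised at B3LYP-D3(BJ)/def2-SVP, comes to 18.9 kcal/mol at B3LYP-D3(BJ)/def2-SVP, 24.9 kcal/mol at B3LYP-D3(BJ)/def2-TZVP, 34.5 kcal/mol at ωB97X-D/def2-TZVP and 34.9 kcal/mol at ωB97M-V/def2-TZVP. Measured from the level of the geometries, the first comparison is this basis change: set against B3LYP-D3(BJ)/def2-SVP, B3LYP-D3(BJ)/def2-TZVP//B3LYP-D3(BJ)/def2-SVP raises the barrier, counted from the reactant at its lowest located minimum, by 6.0 kcal/mol; both barriers are in electronic energy in the gas phase. For the other functional, set against B3LYP-D3(BJ)/def2-SVP, ωB97X-D/def2-TZVP//B3LYP-D3(BJ)/def2-SVP raises the barrier, counted from the reactant at its lowest located minimum, by 15.6 kcal/mol; both barriers are in electronic energy in the gas phase.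

Two solvents, each in two continuum models, come last. For the first solvent, the barrier, counted from the reactant at its lowest located minimum, rises by 1.3 kcal/mol on the way from the gas phase into a conductor-like polarizable continuum model of acetonitrile, at B3LYP-D3(BJ)/def2-SVP, in electronic energy. In its second model, the barrier, counted from the reactant at its lowest located minimum, rises by 1.4 kcal/mol on the way from the gas phase into the SMD (solvation model based on density) continuum model of acetonitrile, at B3LYP-D3(BJ)/def2-SVP, in electronic energy. For the other solvent, the barrier, counted from the reactant at its lowest located minimum, moves by 0.8 kcal/mol on the way from the gas phase into a conductor-like polarizable continuum model of toluene, at B3LYP-D3(BJ)/def2-SVP, in electronic energy: the two values count as about the same. In its second model, the barrier, counted from the reactant at its lowest located minimum, moves by 1.0 kcal/mol on the way from the gas phase into the SMD (solvation model based on density) continuum model of toluene, at B3LYP-D3(BJ)/def2-SVP, in electronic energy: the two values count as about the same.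

Where does the step lead? The path has a reaction energy of 1.2 kcal/mol between the minima at the two ends of the path, in electronic energy at B3LYP-D3(BJ)/def2-SVP in the gas phase. It also has a reaction energy of 16.3 kcal/mol between the minima at the two ends of the path, in electronic energy at ωB97M-V/def2-TZVP//B3LYP-D3(BJ)/def2-SVP in the gas phase.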